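Problem: for the ring closure `C[C:9](=[O:5])[C:3](C)=[CH2:6]>>C[C:9]1=[C:3](C)[CH2:6][O:5]1`, how high is the barrier above the reactant, and where between the two sides does the transition state stand? The energies are electronic energies at B3LYP-D3/TZVP in the gas phase, each side as the set optimised it: the energies and the saddle point come from the RGD1 data set, which assigned the saddle point to this reaction with a trained classifier and reports no path followed from it at a DFT level. Ours are the bond orders (Wiberg, IAO basis) and the IAO charges, at B3LYP-D3(BJ)/def2-SVP on the set's geometries.

Solution. The reactant is an open chain in which O5 is doubly bonded to C9, C9 is singly bonded to C3, and C3 is doubly bonded to the methylene carbon C6. In the product O5 and C6 are bonded, so a four-membered ring has closed. C6-O5 forms. C3-C6 drops to a single bond, C9-C3 rises to a double bond, and C9-O5 drops to a single bond. One methyl group sits on C9 and one on C3 on both sides.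

The forecaster reasoned that the small ring and the loss of the carbonyl double bond should place the product well above the reactant. It thought that the reverse opening should be fairly easy, and it expected the forward barrier to be the two contributions combined. The two methyl groups were expected to change little. The forecaster assumed that a rotation of the open chain would add a small extra cost. For the new bond, the forecaster reasoned that the contact at the saddle point should be a stretched version of the finished ring bond.

For the energies, the calculation gives a 30.0 kcal/mol reaction energy. Opening the ring again meets a reverse barrier of 25.9 kcal/mol above the product. The closure itself has a 55.9 kcal/mol barrier above the reactant. The blind forecast of 51.0 kcal/mol for the barrier came out 4.9 kcal/mol too low.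

At the four-membered ring of reacting atoms, the optimised saddle point has C6-O5 at 1.97 Å at the transition state. On this distance: the forecast of 1.95 Å for C6-O5 came out 0.02 Å too short, which counts as a hit. As to the new bond's share, C6-O5 stands at 58% of its change in bond order, and this is a central transition state.

The answer: a barrier of 55.9 kcal/mol above the reactant at B3LYP-D3/TZVP; a central transition state.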